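The bonds at issue in `C[C:3](=[O:8])[C:5](CO)([OH:2])[CH:6]=O>>C[C:3]([OH:8])([CH:6]=O)[C:5](CO)=[O:2]` are two to be made, C3-C6 and O8-H2, and two to be broken, C5-C6 and O2-H2. In this step, as in every member of its class, a carbon-carbon bond forms, a hydrogen-oxygen bond forms, a carbon-carbon bond breaks, a hydrogen-oxygen bond breaks, a carbon-oxygen single bond becomes a double bond and a carbon-oxygen double bond becomes a single bond; the members are steps that start from one molecule, all from two public data sets and recomputed here. In the steps of one class the same bonds change and the same ones share an atom; the members have at most 10 non-hydrogen atoms. The reactant `C[C:3](=[O:8])[C:5]([OH:2])([CH:6]=O)CO` is an open-chain molecule with two carbonyl groups and two hydroxyl groups. C5 carries four groups: the hydroxyl group with O2 and H2, a hydroxymethyl group, the formyl carbon C6 and the ketone carbon C3. C3 bears a methyl group and the carbonyl oxygen O8, and C6 bears one hydrogen and its own carbonyl oxygen. The formyl group passes from C5 to the neighbouring carbon C3, while H2 passes from O2 to O8. C5-O2 rises to a double bond, and C3-O8 drops to a single bond. At the saddle point the reacting atoms C3, C6, C5, O2, H2 and O8 form a ring of six atoms. In the product `C[C:3]([OH:8])([CH:6]=O)[C:5](=[O:2])CO`, C3 is the new alcohol carbon, with its hydroxyl group, methyl group and formyl group, and C5 is the new ketone carbon, with the hydroxymethyl group on it. Geometries from B3LYP-D3(BJ)/def2-SVP; on them electronic energies in the gas phase, barriers from the minimum at the reactant end of the path. +0.4 kcal/mol: by so much this step's barrier moves from B3LYP/def2-SVP, 39.3 kcal/mol, to B3LYP-D3(BJ)/def2-SVP, 39.7 kcal/mol. Its class, 178 steps computed alike, has a median of -0.9 kcal/mol for that change, with eight of ten from -1.9 kcal/mol to 0.0 kcal/mol: this step lies over the upper end of that span. A median move of -0.9 kcal/mol is less than the scatter around it: the allowance counts for more than the median; the barrier at B3LYP-D3(BJ)/def2-SVP of a next step computed alike is estimated by its barrier at B3LYP/def2-SVP with the class's median added, give or take 1.0 kcal/mol: of the steps counted, eight of ten or more bear that out. Taken as it is, this step's barrier at B3LYP/def2-SVP misses the one at B3LYP-D3(BJ)/def2-SVP by 0.4 kcal/mol; with the median added it reads 38.4 kcal/mol and misses by 1.3 kcal/mol: outside the allowance; for this one step adding the median widens the miss. This step is itself among the 178 steps counted.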